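I start with what is drawn. The reactant is `O[C:8]1=[CH:3][O:9][O:4][CH2:5]1`. It is a five-membered ring. C8 carries a hydroxyl group and is double-bonded to C3. C3 is bonded to O9, O9 to O4, and O4 to the methylene carbon C5, which is joined to C8. The hydroxyl group stays on C8 throughout.

Now the product, `O[C:8](/[CH:3]=[O+:9]\[O-:4])=[CH2:5]`. The chain is open. C5-O4 breaks. C5-C8 rises to a double bond. C8-C3 drops to a single bond. C3-O9 rises to a double bond. O9 ends with a formal positive charge and O4 with a formal negative one, and the link between the two oxygens is kept. I commit to that reading: one bond breaks, no bond forms, three bonds change their order. At the saddle point the reacting atoms form a ring of five atoms.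

The saddle point and the minima on both sides were optimised at B3LYP-D3(BJ)/def2-SVP. Every other level is a single point on those geometries.

What is open? How high is the barrier at the geometry's own level? What do the other levels give for it? What does the dispersion term do? I need a convention before any energy: unless something else is named, an energy here is an electronic energy at B3LYP-D3(BJ)/def2-SVP in the gas phase, and a barrier is counted from the minimum at the reactant end of the path.

Barriers come now, level by level: the barrier in electronic energy above the minimum at the reactant end of the path in the gas phase, always with the saddle point and the minima on both sides as optimised at B3LYP-D3(BJ)/def2-SVP, comes to 37.4 kcal/mol at B3LYP-D3(BJ)/def2-SVP, 37.8 kcal/mol at B3LYP/def2-SVP, 45.8 kcal/mol at M06-2X/def2-TZVP and 42.9 kcal/mol at ωB97M-V/def2-TZVP.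

Reaction energies get their own look. The geometry's own level yields a reaction energy in electronic energy between the minima at the two ends of the path at B3LYP-D3(BJ)/def2-SVP in the gas phase that comes to 20.8 kcal/mol. With the dispersion term left out I find a reaction energy in electronic energy between the minima at the two ends of the path at B3LYP/def2-SVP//B3LYP-D3(BJ)/def2-SVP in the gas phase that comes to 21.0 kcal/mol. Next comes a reaction energy in electronic energy between the minima at the two ends of the path at M06-2X/def2-TZVP//B3LYP-D3(BJ)/def2-SVP in the gas phase that comes to 27.8 kcal/mol. Then comes a reaction energy in electronic energy between the minima at the two ends of the path at ωB97M-V/def2-TZVP//B3LYP-D3(BJ)/def2-SVP in the gas phase that comes to 26.8 kcal/mol.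

Now the shifts, in the same order. As for dispersion, at B3LYP-D3(BJ)/def2-SVP, in electronic energy, the D3(BJ) dispersion term moves the barrier, counted from the minimum at the reactant end of the path, by 0.4 kcal/mol, which counts as about the same. Then, going from B3LYP-D3(BJ)/def2-SVP to M06-2X/def2-TZVP//B3LYP-D3(BJ)/def2-SVP, in electronic energy in the gas phase, raises the barrier, counted from the minimum at the reactant end of the path, by 8.4 kcal/mol. Finally, going from B3LYP-D3(BJ)/def2-SVP to ωB97M-V/def2-TZVP//B3LYP-D3(BJ)/def2-SVP, in electronic energy in the gas phase, raises the barrier, counted from the minimum at the reactant end of the path, by 5.5 kcal/mol.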